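`C[CH2:4][OH:6].C[C@@H](c1ccoc1)[CH:5]=[O:2]`

Which bonds have to be made and broken among H4, H6, C4, C5, O2 and O6 in `C[CH2:4][OH:6].C[C@@H](c1ccoc1)[CH:5]=[O:2]>>C[CH:4]=[O:6].C[C@@H](c1ccoc1)[CH2:5][OH:2]`? The step drawn here, read from left to right, is an uncatalysed transfer of two hydrogens from an alcohol to a carbonyl group.

What are the molecules? On the left stand ethanol, `CCO`, and an aldehyde, `C[C@H](C=O)c1ccoc1`. On the right stand acetaldehyde, `CC=O`, and the alcohol `C[C@H](CO)c1ccoc1`.

What sits at the reacting atoms? C4 carries a methyl group, another hydrogen besides H4, and O6, which bears H6. C5 carries one hydrogen and O2, and it is joined to a carbon that bears a methyl group, a hydrogen and a furan ring. That ring has five atoms, one of them oxygen, and it is attached through a carbon that is not next to its oxygen.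

Where does each hydrogen go? H4 passes from C4 to C5: H4-C4 breaks and H4-C5 forms. H6 passes from O6 to O2: O6-H6 breaks and H6-O2 forms.

What becomes of the two carbon-oxygen bonds? C4-O6 rises to a double bond, and C5-O2 drops to a single bond. C5 now bears two hydrogens, the former H4 among them, and O2 bears the former H6.

Barriers are told in electronic energy, at B3LYP-D3(BJ)/def2-SVP; each barrier stands above the separated molecules; a solvent model enters by single points alone, on the geometries optimised in the gas phase. In the gas phase this step's barrier is 19.1 kcal/mol; in a conductor-like polarizable continuum model of toluene it is 20.3 kcal/mol; that makes a shift of +1.2 kcal/mol. In the class as counted, 249 steps, a median shift of +1.4 kcal/mol is found, and a span of +1.0 kcal/mol to +1.7 kcal/mol for eight of ten; this step is one of the counted; it lies within that span. Should a further step of the class come up, to get the barrier in the conductor-like model of toluene, add 1.4 kcal/mol to the one in the gas phase, the margin being 0.4 kcal/mol, the farthest that the span runs from its median; what the margin covers is the shift's spread among the counted steps, not a model's error. For the step at hand, 19.1 kcal/mol plus 1.4 kcal/mol gives 20.5 kcal/mol; in the conductor-like model of toluene the calculation finds 20.3 kcal/mol; the gap, 0.2 kcal/mol, lies inside the margin; the barrier in the gas phase, left as it is, lies 1.2 kcal/mol from the value computed in the conductor-like model of toluene. With the geometries unchanged, a better level, ωB97M-V/def2-TZVP, gives this step a gas-phase barrier of 27.1 kcal/mol.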